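`COC(=O)C[C:3]#[N+:2][S-:5].c1cncc([C:8]#[CH:9])c1>>COC(=O)C[c:3]1[n:2][s:5][c:8](-c2cccnc2)[cH:9]1`

`COC(=O)C[C:3]#[N+:2][S-:5].c1coc([C:8]#[CH:9])n1>>COC(=O)C[c:3]1[n:2][s:5][c:8](-c2ncco2)[cH:9]1`

Read from left to right, both reactions drawn here are of one class: each is a 1,3-dipolar cycloaddition of a nitrile sulfide to an alkyne.

The two structures differ at one place: the ring on C8. In the 3-pyridyl member, C8 is bonded to a carbon of a pyridine ring, separated from the ring nitrogen by one carbon; in the oxazol-2-yl member, C8 is bonded to the carbon of an oxazole ring that stands between the ring oxygen and the ring nitrogen. All else is shared. One molecule in each reaction is the nitrile sulfide, a chain of C3, N2 and S5 with a triple bond between C3 and N2, a formal positive charge on N2 and a formal negative charge on S5. C3 carries a methylene group, which is attached to a methyl ester group. The other molecule is a terminal alkyne: C9 bears a hydrogen, C8 bears the ring, and a triple bond joins them. In both members two bonds form, C3-C9 and S5-C8, and no drawn bond breaks. C3-N2 and C9-C8 remain as bonds of the new ring, each drawn triple in the reactant and as a ring bond in the product. The changed ring sits directly on C8, an atom that gains a bond. Each product is an isothiazole, a five-membered ring of C3, N2, S5, C8 and C9, with the methylene ester side chain on C3, a hydrogen on C9 and the varied ring on C8.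

The geometries come from B3LYP-D3(BJ)/def2-SVP for both kinds of energy, the harmonic frequencies from the same level; both members' barriers are counted from the separated molecules; at 1.0 kcal/mol or less a gap counts as too close to call; the level B3LYP-D3(BJ)/def2-SVP and the gas phase hold for every barrier here; for the free energies every molecule counts as an ideal gas at 1 atm and 298.15 K; from two separated molecules a barrier in free energy also counts the free motion that is lost when the two move as one at the saddle point, which the electronic energy leaves out. In electronic energy the calculation gives 4.1 kcal/mol for the 3-pyridyl member and 2.9 kcal/mol for the oxazol-2-yl member; the gap is 1.2 kcal/mol, and the lower barrier is the oxazol-2-yl member's. In free energy the barrier is 16.6 kcal/mol for the 3-pyridyl member and 16.2 kcal/mol for the oxazol-2-yl member: 0.4 kcal/mol apart, and so too close to call. The change from electronic energy to free energy moves the 3-pyridyl member's barrier by +12.5 kcal/mol and the oxazol-2-yl member's by +13.3 kcal/mol; with its sign, as the oxazol-2-yl member's barrier less the 3-pyridyl member's, the gap reads -1.2 kcal/mol and then -0.4 kcal/mol: a move of 0.8 kcal/mol. For the 312 pairs counted in this class, which 247 reactions make up, the median size of a barrier's move is 11.5 kcal/mol, that of a gap's move 0.4 kcal/mol; 1.0 kcal/mol or less holds for eight of ten gaps; the order that is called in electronic energy, in 99 pairs, stands in free energy in 73, is turned round in none and is too close to call in 26; this pair is among those counted. When a further pair of the class is taken up, the estimate of the gap in free energy is the gap in electronic energy, to within 1.0 kcal/mol in eight cases of ten; against a gap's 0.4 kcal/mol, a barrier's own median move is 11.5 kcal/mol: twice as much or more; these numbers are on the change of the kind of energy alone, not on how true the harmonic treatment is. Here the gap moves by 0.8 kcal/mol and so lies within the 1.0 kcal/mol that eight of ten keep; the pair's order, called in electronic energy, comes too close to call in free energy.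

How often such an estimate holds was counted on some computed cases of the class; for further cases it may hold less often.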